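The first thought on seeing `C[C:6](=[O:8])[N:2](c1ccco1)[Si:5](C)(C)C>>C/[C:6]([O:8][Si:5](C)(C)C)=[N:2]\c1ccco1` is of where the trimethylsilyl group sits on each side. On the left Si5 is bonded to N2, which also carries the furan ring and the carbon C6, and C6 has its double bond to O8. On the right Si5 is bonded to O8, and N2 is doubly bonded to C6. Si5-O8 forms and Si5-N2 breaks, N2-C6 rises to a double bond, and C6-O8 drops to a single bond.

As drawn, from left to right, this step is a 1,3-shift of a silyl group from nitrogen to oxygen.

From the structures alone, one would expect silicon to travel through a tight cycle of Si5, N2, C6 and O8, bonded to both N2 and O8 at once. The forecaster reasoned that silicon would tolerate such a hypercoordinate geometry, shaped like a trigonal bipyramid. The furan ring on N2 should draw electron density from nitrogen and weaken the bond to be broken. The forecaster judged that the height of the climb would be set mainly by the tightness of that cycle and by a partial loss of the amide's stabilisation. The step was expected to be close to thermoneutral, so the transition state should sit roughly midway along the path. Both partial bonds should be stretched by about the same amount from their single-bond lengths. The forecaster reasoned that the forming bond to oxygen would be a little shorter than the breaking bond to nitrogen.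

In the calculation, the path runs in one stage, through a saddle point with a single imaginary frequency of 178i cm-1. How high does that saddle point stand? Unless something else is named, an energy here is an electronic energy at ωB97M-V/def2-TZVP on geometries from B3LYP-D3(BJ)/def2-SVP in the gas phase, and a barrier is counted from the minimum at the reactant end of the path. Across the whole step the calculation has a reaction energy of 2.6 kcal/mol in electronic energy between the minima at the two ends of the path at ωB97M-V/def2-TZVP//B3LYP-D3(BJ)/def2-SVP in the gas phase. The climb to the saddle point comes out as a barrier of 17.7 kcal/mol in electronic energy above the minimum at the reactant end of the path at ωB97M-V/def2-TZVP//B3LYP-D3(BJ)/def2-SVP in the gas phase. The blind forecast of 23.0 kcal/mol for the barrier in electronic energy above the minimum at the reactant end of the path at ωB97M-V/def2-TZVP//B3LYP-D3(BJ)/def2-SVP in the gas phase was 5.3 kcal/mol too high.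

Now the geometry of the saddle point. For the forming bond, the optimised structure has Si5-O8 measuring 2.03 Å at the transition state, with Si5-O8 measuring 1.73 Å at the product end of the path. The blind forecast of 2.05 Å for Si5-O8 at the transition state was 0.02 Å too long, which counts as a hit. On the breaking side, the path starts from Si5-N2 measuring 1.82 Å at the reactant end of the path and reaches Si5-N2 measuring 2.06 Å at the transition state. The forecast of 2.15 Å for Si5-N2 was 0.09 Å too long, which counts as a hit.

The electronic side of the same structure comes next. The bond orders are of Wiberg's kind, in the IAO basis and the charges are IAO charges, at B3LYP-D3(BJ)/def2-SVP. The two bonds to silicon carry a bond order of 0.37 for Si5-O8 at the transition state and a bond order of 0.44 for Si5-N2. Around C6 the computed structure has a bond order of 1.41 for N2-C6 and a bond order of 1.38 for C6-O8. On nitrogen the calculation has N2 with a charge of -0.44 e at the reactant end of the path and N2 with a charge of -0.36 e at the transition state. On oxygen it has O8 with a charge of -0.48 e at the reactant end of the path and O8 with a charge of -0.51 e at the transition state. For the motion across the saddle point, Si5-O8 makes up 66% of the stretching of the two forming and breaking bonds in the imaginary mode, and Si5-N2 makes up 34% of the stretching of the two forming and breaking bonds in the imaginary mode.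

There remains the position of the transition state along the path. Si5-O8 has covered 52% of the way to its product bond order at the transition state, and Si5-N2 has covered 41% of the way to its product bond order. The two forming and breaking bonds have made 47% of their change in bond order on average. The blind forecast that the transition state would be central holds: the transition state is central.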